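A forecaster handed only the structures began from the drawn change, `[C-:7]#[O+:5].C/[CH:8]=[CH:1]/[CH3:6]>>C[CH:8]([CH:1]=[C:7]=[O:5])[CH3:6]`. The forecaster thought of a single insertion of carbon monoxide into the alkene, with a methyl group shifting in the same event.

In the terms used from here on, partner A is `[C-:7]#[O+:5]`, which bears O5 and C7, and partner B is `C/[CH:8]=[CH:1]/[CH3:6]`, which bears C1, C6 and C8. As drawn, C1 carries the methyl carbon C6 and is double-bonded to C8, and C8 carries the other methyl group. In the product C8 bears both methyl groups, while C1 stands between C8 and the ketene carbon C7. Two bonds form, C1-C7 and C8-C6, and one breaks, C6-C1. C7-O5 drops to a double bond, and C8-C1 drops to a single bond.

The forecaster reasoned that no polar driving force would help this change. It reasoned that the alkene should be only weakly nucleophilic and that the carbon end of carbon monoxide should be a poor electrophile. The forecaster argued that the methyl group would have to bridge C1 and C8. It thought this geometry costly because the migrating carbon would lack the stabilizing cationic centre of a carbocation rearrangement. The forecaster concluded that the barrier would be set by the breaking of a carbon-carbon sigma bond and the pyramidalizing of both alkene carbons at once.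

The forecaster then counted bonds. It judged the reaction to be close to thermoneutral. It reasoned that a reaction so balanced should have a central transition state. It expected C1-C7 to be formed in good part at the saddle point. The forecaster pictured the methyl group bridging C1 and C8. It expected C8-C6 to stay longer than a full bond because the methyl group would be shared between its old and new carbons.

What the calculation gives comes next, and the energies need their frame. Here barriers are counted from the complex of the two partners; unless something else is named they are given in electronic energy, in the gas phase, at M06-2X/def2-TZVP//B3LYP-D3(BJ)/def2-SVP. The path runs in one stage. The energy balance of the step is a reaction energy in electronic energy between the minima at the two ends of the path at M06-2X/def2-TZVP//B3LYP-D3(BJ)/def2-SVP in the gas phase that comes to -1.1 kcal/mol.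

The cost of reaching the saddle point divides between the two partners. The electronic distortion energy of partner B at B3LYP-D3(BJ)/def2-SVP in the gas phase, 93.6 kcal/mol, is larger than that of partner A, 6.7 kcal/mol. The distortion terms and the attraction between the partners are joined in one account: the 6.7 kcal/mol of electronic energy to distort partner A, the 93.6 kcal/mol of electronic energy to distort partner B and the electronic interaction energy of -16.2 kcal/mol between them add up to the barrier of 84.1 kcal/mol in electronic energy above the separated molecules at B3LYP-D3(BJ)/def2-SVP in the gas phase. For the step as a whole, the calculation arrives at a 93.6 kcal/mol barrier in electronic energy above the complex of the two partners at M06-2X/def2-TZVP//B3LYP-D3(BJ)/def2-SVP in the gas phase. The blind forecast of 58.0 kcal/mol for the barrier in electronic energy above the complex of the two partners at M06-2X/def2-TZVP//B3LYP-D3(BJ)/def2-SVP in the gas phase lies 35.6 kcal/mol under the calculated value.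

The geometry of the saddle point comes next, with its electronic description alongside. For all that follows on it, the charges are IAO charges and the bond orders are of Wiberg's kind, in the IAO basis, at B3LYP-D3(BJ)/def2-SVP.

Take the bond that joins the two partners. The optimised structure has a C1-C7 distance of 1.51 Å at the transition state. The forecast of 1.80 Å for C1-C7 is 0.29 Å longer than the calculated value. The path ends with a C1-C7 distance of 1.32 Å at the product end of the path.

The migrating methyl carbon comes next. C6 reaches toward C8 across a C8-C6 distance of 1.92 Å at the transition state. The forecast of 2.05 Å for C8-C6 is 0.13 Å longer than the calculated value and counts as a hit. The path ends with a C8-C6 distance of 1.53 Å at the product end of the path. The bond that C6 gives up runs from a C6-C1 distance of 1.50 Å at the reactant end of the path to a C6-C1 distance of 1.73 Å at the transition state. Comparing the two contacts of C6 at the saddle point, C6-C1 at the transition state, 1.73 Å, is shorter than C8-C6, 1.92 Å. Over the whole path, along the path C8-C6 and C6-C1 change together.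

Charge moves between the partners as well: partner A has taken up 0.30 e of charge at the transition state, and partner B has given up 0.30 e of charge at the transition state. On the carbon of partner A the calculation shows a charge of 0.17 e on C7 at the reactant end of the path and a charge of 0.06 e on C7 at the transition state.

The bond orders complete the description. The bonds that only change their order show a C7-O5 bond order of 1.94 and a C8-C1 bond order of 1.13. The three bonds that form or break can each be placed on their own scale: C1-C7 stands at 64% of its change in bond order, C8-C6 stands at 49% of its change in bond order, and C6-C1 stands at 43% of its change in bond order. The three forming and breaking bonds have made 52% of their change in bond order on average. On the look of the saddle point as a whole, the blind forecast that the transition state would be central holds: the saddle point is central.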